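The question is which bonds change in this step, and where its barrier stands in its class. The alkyne `COC(=O)c1ccc([C:1]#[CH:2])cc1` carries a benzene ring on C1 and a hydrogen on C2, and that ring bears a methyl ester group para to the alkyne. The sulfenic acid `C[S:3][OH:4]` carries a methyl group on S3 and holds H4 on O4. The product as drawn is `COC(=O)c1ccc([C:1](=[CH2:2])[S@@:3](C)=[O:4])cc1`. As drawn, from left to right, this step is a syn addition of a sulfenic acid to an alkyne over five centres, giving the vinyl sulfoxide. Two bonds form: C1-S3 joins the sulfur to the alkyne carbon that bears the benzene ring, and C2-H4 joins H4 to the terminal alkyne carbon. One bond breaks: O4-H4. H4 passes from O4 to C2. C2-C1 is drawn as a triple bond in the alkyne and as a double bond in the product. The sulfur-oxygen bond is drawn single in the acid and double in the product, where O4 is a terminal oxygen on S3. In the product, C1 carries the benzene ring, S3 and the double bond to C2. C2 is a methylene end, with the former H4 and the hydrogen it carried in the alkyne. S3 has two neighbours in the acid and three in the product, namely the methyl group, O4 and C1, and it is drawn with a defined configuration. Every structure stays as optimised in the gas phase; a solvent model changes the energy alone; as its zero a barrier has the separated molecules; the barriers told here are electronic energies, all at B3LYP-D3(BJ)/def2-SVP. In the gas phase this step's barrier is 6.1 kcal/mol; in a conductor-like polarizable continuum model of acetonitrile it is 9.2 kcal/mol, a shift of +3.1 kcal/mol with the change of medium. In the class as counted, 338 steps, the shifts centre on a median of +3.0 kcal/mol, with eight of ten inside +2.3 kcal/mol to +3.7 kcal/mol; this step is one of the counted; it lies within that span. With a further step of the class in view, the class's rule gives that step's barrier in the conductor-like model of acetonitrile as the one in the gas phase plus 3.0 kcal/mol; the margin on that is 0.7 kcal/mol, the farthest that the span runs from its median; the margin is on the shift alone, not on how true the continuum model is. For the step at hand, 6.1 kcal/mol plus 3.0 kcal/mol gives 9.1 kcal/mol, beside 9.2 kcal/mol computed in the conductor-like model of acetonitrile, a distance of 0.1 kcal/mol, inside the margin; without the 3.0 kcal/mol of the rule the gap is 3.1 kcal/mol.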